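A: The step is `[O:8](/[C:6](=[CH:3]/C1N(C(OCC)=O)c2c(N1C(OCC)=O)cc(c(c2)C)C)c1ccccc1)[CH2:4][CH:5]=[CH2:9]>>C1(N(C(OCC)=O)c2c(N1C(OCC)=O)cc(c(C)c2)C)[C@H:3]([C:6](c1ccccc1)=[O:8])[CH2:9][CH:5]=[CH2:4]`. The forecaster pictured a transition state with bond breaking running ahead of bond making.

B: What is the step, as drawn?

A: As drawn, the step is a Claisen shift of an allyl enol ether.

B: Read me the structures before we go on.

A: C3 carries the ring with its two nitrogens, C6 carries the phenyl group, and O8 joins C6 to the allyl unit through C4. Across the step C4-O8 breaks and C9-C3 forms. O8-C6 becomes a double bond and C6-C3 turns into a single bond. C5-C4 becomes a double bond and C9-C5 becomes a single bond.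

B: What was made of the phenyl group on C6?

A: The forecaster reasoned that it would stabilise the developing enolate-type fragment through conjugation. It expected that group to reduce the barrier and to stretch C4-O8 a little beyond the parent value.

B: Does the ring on C3 pull the other way?

A: The forecaster thought that its two nitrogens would make C3 a slightly poorer nucleophile. It expected the ring to hinder the approach of C9, so the forming C9-C3 bond should stay long.

B: And the net call on the barrier?

A: The forecaster concluded that the barrier would sit moderately below that of the unsubstituted parent ether.

B: What stands behind the numbers we can set against that?

A: OrbMol v2 (a neural network potential) produced the energies and structures. For the energies, numbers mean gas-phase electronic energy, measured from the minimum on the reactant side, except where stated. The barrier belongs to one initial conformer.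

B: How high is the climb?

A: The reactant faces a 29.4 kcal/mol barrier. The blind forecast of 26.0 kcal/mol for the barrier lay 3.4 kcal/mol too low.

B: And the two sides of the step?

A: They are separated by a reaction energy of -20.3 kcal/mol from one end of the path to the other.

B: What do the bonds look like at the transition state?

A: Wiberg bond orders were computed with GFN2-xTB. The allyl unit shows C5-C4 with a bond order of 1.39 in the transition structure and C9-C5 with a bond order of 1.53. The enol part shows C6-C3 with a bond order of 1.41 and O8-C6 with a bond order of 1.38. The two bonds drawn as changing show C9-C3 with a bond order of 0.35 and C4-O8 with a bond order of 0.43.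

B: Now the geometry of the bond that breaks.

A: The optimised structures have C4-O8 measuring 1.43 Å at the start of the path and a C4-O8 distance of 1.92 Å in the transition structure. The guess of 2.02 Å for C4-O8 proved 0.10 Å too long.

B: And the bond that forms?

A: Here the geometries give C9-C3 at 1.54 Å at the product end of the path and a C9-C3 distance of 2.23 Å at the saddle point. On this length, the forecast of 2.35 Å for C9-C3 turned out 0.12 Å too long. The potential imitates ωB97M-V in def2-TZVPD. The energy of the saddle point was lowered by three tenths of a kcal/mol, a correction fitted to DFT on related steps.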